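Start with the ring of four reacting atoms at the saddle point of this reaction, `[H]/[N:7]=[CH:9]/C.C[C:4](C)=[CH:2]N>>C[C:4]1(C)[C@@H:2](N)[NH:7][C@@H:9]1C`: C4, C2, N7 and C9. Where do those atoms come from? Two of them come from each partner. The molecule `[H]/[N:7]=[CH:9]/C` brings a carbon-nitrogen double bond, with its hydrogen on N7 and its methyl group on C9. The molecule `C[C:4](C)=[CH:2]N` brings a carbon-carbon double bond, with two methyl groups on C4 and the amino group on C2.

Now read across the arrow, and you can name every change yourself. C4-C9 forms, C2-N7 forms, C4-C2 drops to a single bond and C9-N7 drops to a single bond. Walk around the drawn product and check it: C4 carries both methyl groups and is bonded to C2 and C9, while N7 keeps its hydrogen and is bonded to C2 and C9 as well.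

Where do the structures come from? The saddle point and the minima on both sides were optimised at B3LYP-D3(BJ)/def2-SVP, and every other level you meet today is a single point on those structures. That leaves two open questions for you. How high is the barrier, and how far does that number differ from level to level?

The level is B3LYP-D3(BJ)/def2-SVP in the gas phase and the energies are given in electronic energy, unless something else is named; a barrier is counted from the separated molecules. For this reaction, the calculation gives a barrier in electronic energy above the separated molecules at B3LYP-D3(BJ)/def2-SVP in the gas phase that comes to 50.2 kcal/mol.

Which level comes next? The first single point keeps the basis set as it was, and it gives a barrier in electronic energy above the separated molecules at B3LYP/def2-SVP//B3LYP-D3(BJ)/def2-SVP in the gas phase that comes to 58.0 kcal/mol. Set against B3LYP-D3(BJ)/def2-SVP, B3LYP/def2-SVP//B3LYP-D3(BJ)/def2-SVP raises the barrier, counted from the separated molecules, by 7.9 kcal/mol, both in electronic energy in the gas phase.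

What do you find when the basis set changes as well? This single point yields a barrier in electronic energy above the separated molecules at M06-2X/def2-TZVP//B3LYP-D3(BJ)/def2-SVP in the gas phase that comes to 53.2 kcal/mol. Set against B3LYP-D3(BJ)/def2-SVP, M06-2X/def2-TZVP//B3LYP-D3(BJ)/def2-SVP raises the barrier, counted from the separated molecules, by 3.0 kcal/mol, both in electronic energy in the gas phase.

One level remains, with the basis set of the previous one, and its single point delivers a barrier in electronic energy above the separated molecules at ωB97M-V/def2-TZVP//B3LYP-D3(BJ)/def2-SVP in the gas phase that comes to 52.4 kcal/mol. Set against B3LYP-D3(BJ)/def2-SVP, ωB97M-V/def2-TZVP//B3LYP-D3(BJ)/def2-SVP raises the barrier, counted from the separated molecules, by 2.2 kcal/mol, both in electronic energy in the gas phase.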